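Look at this reaction with me: `N#CC[N:3]=[N+:2]=[N-:7].C[C:6]#[C:4]c1cccnc1>>C[c:6]1[n:3](CC#N)[n:2][n:7][c:4]1-c1cccnc1`. The forecaster thought of two new bonds built at once in a single transition state. As drawn, from left to right, this step is a 1,3-dipolar cycloaddition of an azide to an alkyne. Partner A is `N#CC[N:3]=[N+:2]=[N-:7]`, which bears N2, N3 and N7, and partner B is `C[C:6]#[C:4]c1cccnc1`, which bears C4 and C6.

Before we go on, read the drawing yourself. What does each reacting atom carry? N3 bears the cyanomethyl group, and N7 is the terminal nitrogen of the azide. C6 bears a methyl group, and C4 bears the pyridine ring. Which bonds form? N3-C6 and N7-C4 are the new bonds. The product holds a five-membered ring of three nitrogens and two carbons.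

Now put yourself in the forecaster's seat, with no numbers at all. How hard should this be? The forecaster reasoned that both partners must bend out of linearity while two bonds are being built. It thought that no metal would be there to help. The cyanomethyl group should draw electron density from partner A, and the pyridine ring should polarize the triple bond of partner B. The forecaster judged that pairing mildly helpful. It guessed a single figure for the barrier from these thoughts.

What about the lengths? The forecaster mistook N7 for the more nucleophilic end, which in an azide is the substituted nitrogen, here N3, and reasoned that C4 should be the better acceptor. It expected N7-C4 to be the shorter of the two forming bonds. And the look of the transition state? The forecaster expected both bonds to be still well over their final lengths with the azide already appreciably bent. It concluded that the transition state would be central.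

Now turn to the calculation, and take the geometry of the saddle point. It has a single imaginary frequency of 380i cm-1. Which bonds are moving in that mode? Of the stretching of the two forming bonds in the imaginary mode, N3-C6 makes up 40%, and of the stretching of the two forming bonds in the imaginary mode, N7-C4 makes up 60%.

How long are the forming bonds there? Begin with the bond to the methyl-bearing carbon. The optimised structure has N3-C6 measuring 2.23 Å at the transition state. The forecast of 2.30 Å for N3-C6 came out 0.07 Å too long, which counts as a hit. Next, the bond to the carbon with the pyridine ring. Here the structure shows N7-C4 measuring 2.20 Å. The forecast of 2.15 Å for N7-C4 came out 0.05 Å too short, which counts as a hit. For scale, the finished ring has N3-C6 measuring 1.37 Å at the product end of the path and N7-C4 measuring 1.37 Å.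

How far has each bond come? We switch from lengths to bond orders. By bond order is meant the Wiberg bond order in the IAO basis, by charge the IAO charge, at B3LYP-D3(BJ)/def2-SVP. Take the two multiple bonds of the partners: the saddle point has a bond order of 2.15 for N2-N7 at the transition state and a bond order of 2.42 for C6-C4. The new bonds show a bond order of 0.25 for N3-C6 and a bond order of 0.28 for N7-C4. N3-C6 has covered 20% of the way to its product bond order, and N7-C4 has covered 22% of the way to its product bond order. The two forming bonds have made 21% of their change in bond order on average. The blind forecast that the transition state would be central does not hold: the transition state is early.

What remains is the energy. What follows is electronic energy at ωB97M-V/def2-TZVP on geometries from B3LYP-D3(BJ)/def2-SVP in the gas phase, with each barrier counted from the separated molecules, wherever nothing else is named. The whole reaction carries a -73.2 kcal/mol reaction energy in electronic energy between the separate, relaxed molecules of the two sides at ωB97M-V/def2-TZVP//B3LYP-D3(BJ)/def2-SVP in the gas phase. And the climb? It comes out as a 20.3 kcal/mol barrier in electronic energy above the separated molecules at ωB97M-V/def2-TZVP//B3LYP-D3(BJ)/def2-SVP in the gas phase. The blind forecast of 26.0 kcal/mol for the barrier in electronic energy above the separated molecules at ωB97M-V/def2-TZVP//B3LYP-D3(BJ)/def2-SVP in the gas phase came out 5.7 kcal/mol too high.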